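Let us start at the reactant end, with both partners still drawn as separate molecules. On the left of the board we have `[CH:5]#[N+:6][CH2-:7]`, three heavy atoms in a row: the carbon C5 with its one hydrogen, the nitrogen N6 carrying the formal positive charge, and the methylene carbon C7 carrying the formal negative charge. On the right we have `CO[C:9](C)=[CH2:2]`, an alkene whose carbon C9 bears a methoxy group and a methyl group, while C2 is a plain methylene end.

Now the product, `CO[C@@:9]1(C)[CH2:7][N:6]=[CH:5][CH2:2]1`. It is a five-membered ring. Reading around it, C9 is joined to C7, then come N6 and C5, then C2, which is joined back to C9. So we can name what has to happen. C5-C2 forms. C7-C9 forms. C2-C9, drawn double in the alkene, drops to a single bond in the ring, and C5-N6 drops from a triple to a double bond. C9 becomes a stereocentre, with its methoxy and methyl groups still attached.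

That leaves us with questions the drawings cannot settle. Do the two new bonds change together or one after the other? Where on the path does the transition state lie? How high is the barrier?

We need conventions on the board. For the energies, the level is B3LYP-D3(BJ)/def2-SVP in the gas phase and the energies are given in electronic energy, unless something else is named; a barrier is counted from the complex of the two partners. For the bonding, the bond orders are of Wiberg's kind, in the IAO basis and the charges are IAO charges.

Now we walk along the path from the reactant side. What we look at in the molecule is the pair of contacts, the methylene end of the alkene facing C5 and the substituted carbon facing C7. In the calculation, at 24% of the stretch of the path in which the bonds change the electronic energy at B3LYP-D3(BJ)/def2-SVP in the gas phase is 16.9 kcal/mol above the complex of the two partners, with C5-C2 at 2.46 Å (bond order 0.19), C7-C9 at 2.48 Å (0.18).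

Next we want the top of the profile. As for its position, the transition state lies at 32% of the stretch of the path in which the bonds change. The climb comes out as a 17.8 kcal/mol barrier in electronic energy above the complex of the two partners at B3LYP-D3(BJ)/def2-SVP in the gas phase. Single-point energies on the same geometries yield a 19.5 kcal/mol barrier in electronic energy above the complex of the two partners at ωB97M-V/def2-TZVP//B3LYP-D3(BJ)/def2-SVP in the gas phase.

What about the order of the two new bonds? The two ends of the alkene carry different groups, and the two carbon ends of the three-atom partner are different too, so this is a fair thing to ask. Computed across the whole stretch, along the path C5-C2 and C7-C9 change together.

Finally we go to the product end. Here we look at the ring itself and ask where the two new ring bonds stand and where the energy stands. The computed profile has its answer: at 99% of the stretch of the path in which the bonds change the electronic energy at B3LYP-D3(BJ)/def2-SVP in the gas phase is 46.0 kcal/mol below the complex of the two partners, with C5-C2 at 1.64 Å (bond order 0.97), C7-C9 at 1.72 Å (0.90).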